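`C/[CH:5]=[CH:4]\OC(F)(F)F.CC(C)[C:3](=[O:7])[O:10][OH:2]>>C[C@@H:5]1[C@H:4](OC(F)(F)F)[O:2]1.CC(C)[C:3]([OH:7])=[O:10]`

`C/[CH:5]=[CH:4]\OC(F)(F)F.Clc1ccc([C:3](=[O:7])[O:10][OH:2])cc1>>C[C@H:5]1[C@@H:4](OC(F)(F)F)[O:2]1.Clc1ccc([C:3]([OH:7])=[O:10])cc1`

The pair shown is made of two reactions of a single class: from left to right as drawn, an epoxidation of an alkene by a peracid (the Prilezhaev reaction) each time.

One group separates the two left-hand sides: the isopropyl member has an isopropyl group on C3 of the peracid, and the 4-chlorophenyl member has a 4-chlorophenyl group there. Each left-hand side consists of two molecules. The alkene has a double bond between C5 and C4, with a methyl group on C5 and a trifluoromethoxy group on C4. In the peracid, C3 is double-bonded to O7 and single-bonded to O10; O10 is bonded to O2, and O2 to H2. Each right-hand side also consists of two molecules: an epoxide, whose three-membered ring is made up of C4, C5 and O2, and a carboxylic acid. The right-hand side has the new bonds C5-O2, C4-O2 and H2-O7. The bonds O2-O10 and O2-H2 are gone. C5-C4 drops to a single bond, C3-O7 drops to a single bond, and O10-C3 rises to a double bond. The changed group sits on C3 on both sides, directly on an atom whose bonds change: on the peracid at the left and on the carboxylic acid at the right. O10 lies between C3 and O2 in the peracid, and the epoxide does not contain the group. In the 4-chlorophenyl group, the chlorine stands at the ring position opposite the carbon bonded to C3.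

Gas phase and electronic energy are common to the four reaction energies; which member has the lower, that is the more negative, reaction energy is said only for differences above 1.0 kcal/mol; structures are not part of the comparison: reactants and products are those optimised at B3LYP-D3(BJ)/def2-SVP for both levels; either member's reaction energy is a difference between the separate, relaxed molecules of the two sides: right-hand side less left-hand side.

At B3LYP-D3(BJ)/def2-SVP the isopropyl member shows a reaction energy of -50.8 kcal/mol, the 4-chlorophenyl member one of -51.9 kcal/mol; the two differ by 1.1 kcal/mol, with the 4-chlorophenyl member the lower.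

For the reaction energy at B3LYP-D3(BJ)/def2-TZVP the calculation returns -47.6 kcal/mol for the isopropyl member and -49.1 kcal/mol for the 4-chlorophenyl member; the 4-chlorophenyl member's reaction energy is the lower of the two, by 1.5 kcal/mol.

The 4-chlorophenyl member's reaction energy less the isopropyl member's equals the energy of an exchange on paper, in which the 4-chlorophenyl member's reaction runs forwards and the isopropyl member's backwards.

The step from B3LYP-D3(BJ)/def2-SVP to B3LYP-D3(BJ)/def2-TZVP changes the reaction energy of the isopropyl member by +3.2 kcal/mol and that of the 4-chlorophenyl member by +2.8 kcal/mol; the difference between the two changes by 0.4 kcal/mol, from -1.1 kcal/mol to -1.5 kcal/mol.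

In this class, where 570 pairs of 412 reactions are counted, signs aside, the median is 2.9 kcal/mol for a reaction energy's shift and 0.2 kcal/mol for a difference's change, and 0.5 kcal/mol bounds the change in eight pairs out of ten; ranking is possible at B3LYP-D3(BJ)/def2-SVP for 314 pairs: at B3LYP-D3(BJ)/def2-TZVP the ranking comes out the same in 302, opposite in none, too close to call in 12; this pair is part of that count.

On a further pair from this class, take the difference at B3LYP-D3(BJ)/def2-TZVP to be its value at B3LYP-D3(BJ)/def2-SVP: within 0.5 kcal/mol of that value eight times out of ten; in 302 of the 314 ranked pairs the lower member stays the same; single reaction energies are shifted at least twice as much, 2.9 kcal/mol against 0.2 kcal/mol in the median; whether either level is right in itself, these counts do not say.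

Carried over unchanged, this pair's difference would be off by 0.4 kcal/mol, within the 0.5 kcal/mol allowed; the ranking is the same both times: the 4-chlorophenyl member lies lower at B3LYP-D3(BJ)/def2-SVP and at B3LYP-D3(BJ)/def2-TZVP.

How often such an estimate holds was counted on some computed cases of the class; for further cases it may hold less often.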